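`[CH:9]#[N+:7][S-:5].C[C:1](C)=[CH:3]C=O>>C[C:1]1(C)[CH:9]=[N:7][S:5][C@@H:3]1C=O`

`C[C:9]#[N+:7][S-:5].C[C:1](C)=[CH:3]C=O>>C[C:9]1=[N:7][S:5][C@H:3](C=O)[C:1]1(C)C`

Each of the two reactions drawn here, read from left to right, is a 1,3-dipolar cycloaddition of a nitrile sulfide to an alkene.

The alkene stays the same in the hydrogen member and the methyl member: `C[C:1](C)=[CH:3]C=O`, a small unsaturated aldehyde. Its double bond runs between C1, which carries two methyl groups, and C3, which carries one hydrogen and the aldehyde group. The other partner is a chain of carbon, nitrogen and sulfur: C9 is triple-bonded to N7, N7 carries the positive charge, and S5, bonded to N7, carries the negative charge. The hydrogen member starts from `[CH:9]#[N+:7][S-:5]` and the methyl member from `C[C:9]#[N+:7][S-:5]`.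

Two bonds form in both reactions: C9-C1 and S5-C3. No bond breaks outright. C1-C3 drops to a single bond, and C9-N7 ends up drawn as a double bond, while the nitrogen-sulfur link stays in place.

The one change is the group on C9: a hydrogen in the hydrogen member, a methyl group in the methyl member. C9 gains a bond, and the changed group stands directly on it.

Each product is a five-membered ring of one sulfur, one nitrogen and three carbons: `CC1(C)C=NS[C@@H]1C=O` from the hydrogen member and `CC1=NS[C@H](C=O)C1(C)C` from the methyl member.

Every barrier below is computed at B3LYP-D3(BJ)/def2-SVP in the gas phase; one set of geometries, from B3LYP-D3(BJ)/def2-SVP, serves both kinds of energy, and the harmonic frequencies come from there too; both members' barriers are counted from the separated molecules; two barriers that lie 1.0 kcal/mol or less apart count as too close to call; 298.15 K and 1 atm, ideal gas, are the conditions of the free energies; the free energy, unlike the electronic energy, counts that two separate molecules give up free motion to reach one saddle point.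

In electronic energy the barrier is 4.2 kcal/mol for the hydrogen member and 5.8 kcal/mol for the methyl member, a gap of 1.6 kcal/mol with the hydrogen member as the lower.

In free energy, the hydrogen member has a barrier of 17.1 kcal/mol and the methyl member one of 19.4 kcal/mol; the gap is 2.3 kcal/mol, and the lower barrier is the hydrogen member's.

From electronic energy to free energy the hydrogen member's barrier moves by +12.9 kcal/mol and the methyl member's by +13.6 kcal/mol; with its sign, as the methyl member's barrier less the hydrogen member's, the gap reads +1.6 kcal/mol and then +2.3 kcal/mol: a move of 0.7 kcal/mol.

Taking the counted pairs of the class together, 522 pairs of 364 reactions, the same change of the kind of energy moves a barrier by 13.0 kcal/mol in the median and a pair's gap by 0.5 kcal/mol, sizes without sign; eight of ten gaps move by 1.0 kcal/mol or less; among the 284 pairs with a called gap in electronic energy the order is the same in free energy for 229, the other way round for 1 and too close to call for 54; this pair is among those counted.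

For a further pair of this class, the gap in free energy is estimated as the gap in electronic energy, plus or minus 1.0 kcal/mol in eight cases of ten; a barrier by itself moves by 13.0 kcal/mol in the median, at least twice as far as a gap (0.5 kcal/mol); these numbers are on the change of the kind of energy alone, not on how true the harmonic treatment is.

Worked on this pair: a move of 0.7 kcal/mol, within the allowance of 1.0 kcal/mol; and the order stands: the lower barrier is the hydrogen member's in electronic energy and in free energy.

How often such an estimate holds was counted on some computed cases of the class; for further cases it may hold less often.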